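Both reactions start from the nitrile ylide `[CH2-:5][N+:7]#[C:9]c1ccccc1`, which has a phenyl group on its carbon C9 and a methylene end at C5, with N7 between them. Its partner is a terminal alkyne in each case: `[CH:2]#[C:1]SC` in the methylthio member and `[CH:2]#[C:1]CC` in the ethyl member. C1 and C2 are the two carbons of the triple bond, and C2 carries one hydrogen in both alkynes. The methylthio member is drawn as `c1ccc([C:9]#[N+:7][CH2-:5])cc1.CS[C:1]#[CH:2]>>CS[C:1]1=[CH:2][CH2:5][N:7]=[C:9]1c1ccccc1`. Two bonds form, C9-C1 and C5-C2. The product `CS[C:1]1=[CH:2][CH2:5][N:7]=[C:9]1c1ccccc1` holds a five-membered ring. The one change is the group on C1, a methylthio group in one member and an ethyl group in the other. That group sits directly on an atom that gains a bond.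

From the structures one would expect both alkynes to add to the ylide by the same kind of cycloaddition. The forecaster reasoned that the barrier would hang mainly on how well the filled orbital of the dipole meets the empty orbital of the alkyne. It thought that an ethyl group would slightly raise that empty orbital and give a poor match. The forecaster expected the methylthio group to pull the empty orbital down and narrow the gap to the filled orbital. It assumed that the two groups would be comparable in size at C1, so that the electronic effect would decide. The forecaster concluded that the methylthio member would have the lower barrier, and it guessed a size for the gap.

Unless something else is named, barriers are counted from the separated molecules and given in electronic energy, in the gas phase, at ωB97M-V/def2-TZVP//B3LYP-D3(BJ)/def2-SVP. The blind forecast that the methylthio member would have the lower barrier holds: the barrier in electronic energy above the separated molecules at ωB97M-V/def2-TZVP//B3LYP-D3(BJ)/def2-SVP in the gas phase for the methylthio member, 4.7 kcal/mol, is lower than that for the ethyl member, 9.1 kcal/mol. On the size of the gap, the blind forecast of 2.5 kcal/mol for the gap by which the methylthio member would lie below the other, both barriers taken in electronic energy above the separated molecules at ωB97M-V/def2-TZVP//B3LYP-D3(BJ)/def2-SVP in the gas phase, came out 1.9 kcal/mol too small, which counts as a hit. In the calculation, the barrier in electronic energy above the separated molecules at ωB97M-V/def2-TZVP//B3LYP-D3(BJ)/def2-SVP in the gas phase of the methylthio member lies 4.4 kcal/mol below that of the ethyl member.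

The transition states come next. Charges are IAO charges and bond orders are Wiberg bond orders in the IAO basis, at B3LYP-D3(BJ)/def2-SVP. The transition state is early in both members. The changed group stands on C1. The charge on that atom is the next question. The charge on C1 at the transition state of the ethyl member, -0.04 e, is more positive than that at the transition state of the methylthio member, -0.22 e. The two bonds that close the ring come next, and at the transition state of the ethyl member, C5-C2 and C9-C1 are about equally far along. The two members are about the same in the share of its change in bond order that C9-C1 has made, the share of its change in bond order that C5-C2 has made, the charge on C9, the charge on C5 and the charge on C2, all at the transition state. At the end of the step, the reaction energy in electronic energy between the separate, relaxed molecules of the two sides at ωB97M-V/def2-TZVP//B3LYP-D3(BJ)/def2-SVP in the gas phase for the ethyl member, -94.0 kcal/mol, is higher than that for the methylthio member, -96.5 kcal/mol. On the energies of the geometries themselves, the barrier in electronic energy above the separated molecules at B3LYP-D3(BJ)/def2-SVP in the gas phase for the methylthio member, 1.5 kcal/mol, is lower than that for the ethyl member, 6.4 kcal/mol.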